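Start with what sits on the reacting atoms in the drawing: `[CH:5]#[N+:4][CH2-:3].CC(C)OC[C:8]#[CH:1]>>CC(C)OC[C:8]1=[CH:1][CH2:3][N:4]=[CH:5]1`. As drawn, from left to right, this step is a 1,3-dipolar cycloaddition of a nitrile ylide to an alkyne. The nitrile ylide `[CH:5]#[N+:4][CH2-:3]` is a chain of three heavy atoms with nothing on it but hydrogen: C5 carries one hydrogen and is triply bonded to N4, N4 carries the formal positive charge, and C3 is a methylene end with the formal negative charge. The alkyne `[CH:1]#[C:8]COC(C)C` has two different ends. C1 is the terminal carbon and carries one hydrogen. C8 carries a methylene group, and that methylene is tied through oxygen to an isopropyl group. The ether oxygen stands one atom removed from C8. Two bonds form, each joining an end of the ylide to an end of the alkyne. C5-C8 is the new bond from the hydrogen-bearing carbon of the ylide to the substituted alkyne carbon, and C3-C1 is the new bond from the methylene end to the terminal carbon. C8-C1 drops to a double bond. What is new in `CC(C)OC[C:8]1=[CH:1][CH2:3][N:4]=[CH:5]1` is a five-membered ring: C8 bears the ether side chain, C1 and C5 one hydrogen each, C3 two hydrogens, and N4, now neutral, a double bond to C5.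

Measured from the separated molecules, the two barriers share one level, B3LYP-D3(BJ)/def2-SVP, which also gave geometries and harmonic frequencies; each gas counts as ideal, 1 atm, 298.15 K; in this class two molecules meet at the saddle point. A Gibbs free energy of activation adds to the electronic barrier the changes in zero-point energy, thermal enthalpy and, times minus the temperature, entropy. +12.6 kcal/mol: that is the correction of this step, whose barrier is 4.7 kcal/mol in electronic energy and 17.3 kcal/mol in free energy. +11.9 kcal/mol is the entropy term by itself: where two molecules moved and turned freely, one unit does so at the saddle point, and the rest has become vibration. In the 167 steps counted for this class the median correction is +12.6 kcal/mol, four in five from +11.6 kcal/mol to +13.7 kcal/mol; this step's correction lies inside that range. With 12.6 kcal/mol added, the electronic barrier met the barrier in free energy within 1.1 kcal/mol in at least four of five counted steps; the same serves for a further step of the class. Checked on this step itself: 17.3 kcal/mol from the rule, 17.3 kcal/mol from the calculation, a distance of 0.0 kcal/mol, inside the margin.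

How often such an estimate holds was counted on some computed cases of the class; for further cases it may hold less often.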